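`CC(=O)O/[CH:1]=[CH:4]/[CH:2]=[CH2:9].c1coc(C[CH:5]=[O:6])c1`

The acetoxy group sits on C1, one end of the carbon chain C1, C4, C2, C9, and the other end, C9, is a bare methylene group. The aldehyde carbon C5 carries a furylmethyl group and is double-bonded to O6. The reaction as drawn is `CC(=O)O/[CH:1]=[CH:4]/[CH:2]=[CH2:9].c1coc(C[CH:5]=[O:6])c1>>CC(=O)O[C@H:1]1[CH:4]=[CH:2][CH2:9][O:6][C@H:5]1Cc1ccco1`. The step drawn here, read from left to right, is a hetero-Diels-Alder reaction of a diene with a heterodienophile. Two bonds form, C1-C5 and C9-O6, and the product ring holds six atoms. C1-C4 drops to a single bond, C2-C9 drops to a single bond and C5-O6 drops to a single bond, while C4-C2 rises to a double bond.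

The forecaster reasoned that an aldehyde with only an alkyl substituent and no acceptor would be a weak dienophile. The acetoxy group was expected to polarise the diene and make the electronic match with the carbonyl the less favourable one. The forecaster assumed that the diene would also have to pay for reaching its s-cis shape. The forecaster concluded that these points would fix the height of the barrier above the separated molecules. For the reaction energy, the forecaster reasoned that trading a carbon-carbon pi bond and a carbon-oxygen pi bond for a carbon-carbon sigma bond and a carbon-oxygen sigma bond would release energy. It reasoned that the gain would be smaller than in the all-carbon case, since the carbonyl pi bond should be strong.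

The setting, unless another is named: electronic energy, ωB97M-V/def2-TZVP//B3LYP-D3(BJ)/def2-SVP, the gas phase, with a barrier measured from the separated molecules. The calculation arrives at a barrier that comes to 22.3 kcal/mol above the separated molecules, in electronic energy at ωB97M-V/def2-TZVP//B3LYP-D3(BJ)/def2-SVP in the gas phase. The blind forecast of 27.0 kcal/mol for the barrier in electronic energy above the separated molecules at ωB97M-V/def2-TZVP//B3LYP-D3(BJ)/def2-SVP in the gas phase proved 4.7 kcal/mol too high.

The same saddle point also has a barrier that comes to 26.0 kcal/mol above the complex of the two partners, in electronic energy at ωB97M-V/def2-TZVP//B3LYP-D3(BJ)/def2-SVP in the gas phase. Counted from the complex of the two partners the barrier in electronic energy at B3LYP-D3(BJ)/def2-SVP in the gas phase is 5.6 kcal/mol higher than counted from the separated molecules. One caution: in a basis of this size each partner borrows the other's basis functions once the two are close, which lowers the complex and the transition state by a few kcal/mol against the separated molecules (basis-set superposition).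

How far does the number depend on the method? Keeping the structures of the saddle point and of the minima on both sides as B3LYP-D3(BJ)/def2-SVP gave them, the barrier in electronic energy above the separated molecules in the gas phase is 16.7 kcal/mol at B3LYP-D3(BJ)/def2-SVP, 21.5 kcal/mol at B3LYP-D3(BJ)/def2-TZVP, 15.0 kcal/mol at PBE0-D3(BJ)/def2-SVP, 24.1 kcal/mol at ωB97X-D/def2-TZVP and 22.3 kcal/mol at ωB97M-V/def2-TZVP. Taken one at a time, in electronic energy in the gas phase, the change from B3LYP-D3(BJ)/def2-SVP to B3LYP-D3(BJ)/def2-TZVP//B3LYP-D3(BJ)/def2-SVP raises the barrier, counted from the separated molecules, by 4.8 kcal/mol. Next, in electronic energy in the gas phase, the change from B3LYP-D3(BJ)/def2-SVP to PBE0-D3(BJ)/def2-SVP//B3LYP-D3(BJ)/def2-SVP lowers the barrier, counted from the separated molecules, by 1.7 kcal/mol. Last among the methods, in electronic energy in the gas phase, the change from B3LYP-D3(BJ)/def2-SVP to ωB97X-D/def2-TZVP//B3LYP-D3(BJ)/def2-SVP raises the barrier, counted from the separated molecules, by 7.4 kcal/mol.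

What remains is the medium. At B3LYP-D3(BJ)/def2-SVP, in electronic energy, a conductor-like polarizable continuum model of toluene in place of the gas phase raises the barrier, counted from the separated molecules, by 1.2 kcal/mol. With the other model of the same solvent, at B3LYP-D3(BJ)/def2-SVP, in electronic energy, the SMD (solvation model based on density) continuum model of toluene in place of the gas phase raises the barrier, counted from the separated molecules, by 1.5 kcal/mol. For the polar medium, at B3LYP-D3(BJ)/def2-SVP, in electronic energy, a conductor-like polarizable continuum model of acetonitrile in place of the gas phase raises the barrier, counted from the separated molecules, by 2.3 kcal/mol. In the same comparison, at B3LYP-D3(BJ)/def2-SVP, in electronic energy, the SMD (solvation model based on density) continuum model of acetonitrile in place of the gas phase raises the barrier, counted from the separated molecules, by 2.2 kcal/mol.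

The step closes with a reaction energy of -24.2 kcal/mol between the minima at the two ends of the path, in electronic energy at ωB97M-V/def2-TZVP//B3LYP-D3(BJ)/def2-SVP in the gas phase. The geometry's own method gives a reaction energy of -20.3 kcal/mol between the minima at the two ends of the path, in electronic energy at B3LYP-D3(BJ)/def2-SVP in the gas phase. The step also has a reaction energy of -29.9 kcal/mol between the separate, relaxed molecules of the two sides, in electronic energy at ωB97M-V/def2-TZVP//B3LYP-D3(BJ)/def2-SVP in the gas phase. The blind forecast of -18.0 kcal/mol for the reaction energy in electronic energy between the separate, relaxed molecules of the two sides at ωB97M-V/def2-TZVP//B3LYP-D3(BJ)/def2-SVP in the gas phase proved 11.9 kcal/mol too high.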